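Look at the reactant, `N[C@@H:4]([C:7](=O)O)[C@H:1](O)[O:6]O`, and put yourself in the seat of somebody who has only the drawing. The forecaster thought at once of a four-centre exchange of single bonds. It reasoned that such an exchange has poor orbital overlap and should therefore cost a great deal. You can read the bookkeeping off the structures yourself. C4-C7 breaks, C1-O6 breaks, C7-O6 forms, and C1-C4 rises to a double bond. The products are `N/[CH:4]=[CH:1]\O` and `O=[C:7](O)[O:6]O`.

What would soften the cost? The forecaster argued that the hydroxyl group on C1 could steady positive charge there as the hydroperoxy oxygen departs. It reasoned, mistakenly, that the amino group on C4 would add a push-pull character to the developing alkene, whose amino and hydroxyl groups are in fact both π donors. The forecaster pictured the carboxyl carbon as an electrophilic, acyl-type centre that should migrate more easily than a saturated carbon would. With these helps the barrier was expected at the low edge of what the forecaster thought usual for such exchanges.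

And the geometry? The forecaster pictured the acyl carbon in transit between its two partners. It reasoned that the bond to the old partner should be strongly stretched and that the bond to the new partner should be only partly made. The forecaster concluded that the transition state would be late, since it expected large stretches of the breaking bonds and an energy cost for the reaction as a whole.

The energies are electronic energies at B3LYP-D3/TZVP in the gas phase, each side as the set optimised it, each molecule on its own: the energies and the saddle point come from the RGD1 data set, which assigned the saddle point to this reaction with a trained classifier and reports no path followed from it at a DFT level. Ours are the bond orders (Wiberg, IAO basis) and the IAO charges, at B3LYP-D3(BJ)/def2-SVP on the set's geometries.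

Now take the saddle point, where the reacting atoms form a ring of four atoms, and go round that ring bond by bond. How long is the new bond? The optimised structure has C7-O6 measuring 1.64 Å at the transition state. On this forming bond: the forecast of 1.90 Å for C7-O6 came out 0.26 Å too long. Next to it in the ring you find C4-C7 measuring 1.88 Å. The forecast of 2.20 Å for C4-C7 came out 0.32 Å too long. The third side of the ring shows C1-O6 measuring 2.09 Å.

Lengths are one reading of that picture, and bond orders are another. The Wiberg analysis assigns a bond order of 0.60 for C7-O6 and a bond order of 0.49 for C4-C7. For the two breaking bonds, the bond order of C1-O6 at the transition state, 0.25, is smaller than that of C4-C7, 0.49. The carbon-carbon side that becomes the alkene has a bond order of 1.25 for C1-C4 at the transition state.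

How far has each bond come, counted as a share of its whole change? You can note that C7-O6 stands at 57% of its change in bond order, and C4-C7 stands at 47% of its change in bond order. For the carbon-oxygen bond that breaks, C1-O6 stands at 74% of its change in bond order. Set the two breaking bonds side by side: at the transition state, C4-C7 is less advanced than C1-O6. Over the whole ring, on average the three forming and breaking bonds stand at 59% of their change in bond order at the transition state, and the analysis adds a synchronicity of 0.88 at the transition state. Where does that place the saddle point between the two sides? The blind forecast that the transition state would be late does not hold: the transition state is central.

That leaves the energies. For the balance of the two sides the data set has a reaction energy that comes to 20.2 kcal/mol. Read in the other direction, the same saddle point means a reverse barrier of 38.2 kcal/mol above the separate products. How high is the climb in the forward direction? In the calculation it comes out as a barrier of 58.4 kcal/mol above the reactant. As to that height, the blind forecast of 70.0 kcal/mol for the barrier came out 11.6 kcal/mol too high.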